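Faced with `C[C:3](CCCC/[CH:2]=[CH:1]/[CH:7]=[CH2:4])=[CH2:8]>>C[C@@:3]12CCCC[C@@H:2]1[CH:1]=[CH:7][CH2:4][CH2:8]2`, the forecaster thought that the two new bonds would be unequal. As drawn, from left to right, this step is an intramolecular Diels-Alder reaction.

Before going further, read the drawing with me, because you can get a long way from it alone. C4, C7, C1 and C2 make up a conjugated diene, and C3 and C8 make up a separate double bond. A chain of four methylene carbons ties C2 to C3, and C3 also carries a methyl group. What has to happen? Two bonds form, C4-C8 and C2-C3. C7-C1 rises to a double bond, and C4-C7, C1-C2 and C8-C3 drop to single bonds. The product has two six-membered rings that share one bond.

So which end of the new ring would give more trouble? The forecaster reasoned that approach to the fully substituted C3 would be hard and that C2-C3 would stay long at the transition state. It argued that the unencumbered methylene C8 would meet the terminal diene carbon C4 readily and that C4-C8 would be the shorter bond.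

And how high would you put the barrier? The forecaster judged that an unactivated alkene and a diene with no donor would place only weak electronic demand on the step. It also thought that the tether would hold the partners near one another. The forecaster concluded that the barrier would come from weighing those two influences.

What would the transition state look like? The forecaster expected long bonds and a diene only partly changed, and it concluded that the transition state would be central.

Now open the calculation. It locates the saddle point, a structure with a single imaginary frequency of 495i cm-1. Start with the bond at the methylene end, where the optimised structure has C4-C8 at 2.19 Å at the transition state. The forecast of 2.18 Å for C4-C8 was 0.01 Å too short, which counts as a hit. What about the other new bond? At the substituted end, the same structure has C2-C3 at 2.43 Å. The forecast of 2.45 Å for C2-C3 was 0.02 Å too long, which counts as a hit. For comparison, the finished bonds stand at C4-C8 at 1.53 Å at the product end of the path and C2-C3 at 1.58 Å.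

How high is the climb to that structure? Energies are given in electronic energy at ωB97M-V/def2-TZVP//B3LYP-D3(BJ)/def2-SVP in the gas phase and a barrier is counted from the reactant at its lowest located minimum, unless something else is named. The calculation gives a barrier of 33.8 kcal/mol above the reactant at its lowest located minimum, in electronic energy at ωB97M-V/def2-TZVP//B3LYP-D3(BJ)/def2-SVP in the gas phase. The blind forecast of 27.0 kcal/mol for the barrier in electronic energy above the reactant at its lowest located minimum at ωB97M-V/def2-TZVP//B3LYP-D3(BJ)/def2-SVP in the gas phase was 6.8 kcal/mol too low. Past the saddle point comes the rest of the path, and the whole step carries a -41.1 kcal/mol reaction energy between the reactant and the product, each at its lowest located minimum, in electronic energy at ωB97M-V/def2-TZVP//B3LYP-D3(BJ)/def2-SVP in the gas phase.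

That leaves the last question: how far have the bonds come at the saddle point? Bond orders are Wiberg bond orders in the IAO basis and charges are IAO charges, at B3LYP-D3(BJ)/def2-SVP. The new bonds appear as C4-C8 with a bond order of 0.40 at the transition state and C2-C3 with a bond order of 0.28. Turn to the old framework and you find C4-C7 with a bond order of 1.49, C1-C2 with a bond order of 1.53 and C8-C3 with a bond order of 1.51. The bond between the two inner diene carbons appears as C7-C1 with a bond order of 1.36. Along the path the bonds change in one stage, with a synchronicity of 0.85 at the transition state. C4-C8 stands at 40% of its change in bond order at the transition state, and C2-C3 stands at 30% of its change in bond order. The two forming bonds have made 35% of their change in bond order on average. The blind forecast that the transition state would be central does not hold: the transition state is early.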